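Which groups sit on or next to the reacting atoms of `C/[N+:4]([CH2-:7])=[CH:6]/[C:2](C)=O.CO[C:8](C)=[CH2:9]>>CO[C@:8]1(C)[C@@H:6]([C:2](C)=O)[N:4](C)[CH2:7][CH2:9]1`?

The step drawn here, read from left to right, is a 1,3-dipolar cycloaddition of an azomethine ylide to an alkene.

In the azomethine ylide `[CH2-:7]/[N+:4](C)=[CH:6]\[C:2](C)=O`, N4 carries the formal positive charge and a methyl group, and it is joined to both carbon ends of the dipole. One end, C7, is a methylene carbon with the formal negative charge. The other end, C6, is joined to N4 by a double bond and bears one hydrogen and an acetyl group, attached through its carbonyl carbon C2.

What stands at the reacting atoms of the alkene? In `[CH2:9]=[C:8](C)OC`, C8 bears a methoxy group and a methyl group, and its double bond runs to C9, a methylene end with no substituent.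

Which bonds change? Two bonds form: C6-C8 and C7-C9. N4-C6 and C8-C9 each drop to a single bond.

What is new in the product `CO[C@@:8]1(C)[CH2:9][CH2:7][N:4](C)[C@@H:6]1[C:2](C)=O`? It holds an uncharged five-membered ring of N4, C6, C8, C9 and C7. C6 and C8 are now neighbouring stereocentres: C6 bears the acetyl group and one hydrogen, C8 the methoxy and methyl groups.

The two barriers are taken from the separated molecules; one level serves throughout, B3LYP-D3(BJ)/def2-SVP in the gas phase, for geometries and harmonic frequencies too; in this class two molecules meet at the saddle point. The energy that vibrations keep at absolute zero, the zero-point energy, differs between starting point and saddle point: that difference is added to the electronic barrier. This step's barrier goes from 2.8 kcal/mol in electronic energy to 4.2 kcal/mol with zero-point energy: by +1.4 kcal/mol. Counted over 170 of the class's steps, the correction has a median of +1.5 kcal/mol; the middle four fifths reach from +1.1 kcal/mol to +1.9 kcal/mol; the step told here lies inside that range. For a further step of the class: its electronic barrier plus 1.5 kcal/mol, margin 0.4 kcal/mol: enough in at least four of five counted steps. Tried on this step: 2.8 kcal/mol and 1.5 kcal/mol add up to 4.3 kcal/mol; the calculation gives 4.2 kcal/mol: 0.1 kcal/mol off, inside the margin. This step's electronic barrier is better taken from ωB97M-V/def2-TZVP, which on the same geometries gives 10.0 kcal/mol.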